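`O=[C:6]=[CH:7]Br.FC(F)[CH:2]=[O:1]>>O=[C:6]1[C@H:7](Br)[C@@H:2](C(F)F)[O:1]1`

`O=[C:6]=[CH:7]Br.N#Cc1cccc([CH:2]=[O:1])c1>>N#Cc1cccc([C@@H:2]2[C@@H:7](Br)[C:6](=O)[O:1]2)c1`

The two reactions drawn here belong to one class: read from left to right, each is a [2+2] cycloaddition of a ketene with a carbonyl compound to a beta-lactone.

The single change between the two structures is the group on C2: difluoromethyl in the difluoromethyl member, 3-cyanophenyl in the 3-cyanophenyl member. The partner is bromoketene in both. C6 is its central carbon, double-bonded to its own oxygen and to C7, and C7 carries the bromine and a hydrogen. The other molecule is an aldehyde in both, with C2 as the carbonyl carbon, O1 as the carbonyl oxygen and one hydrogen on C2. In the difluoromethyl member this is difluoroacetaldehyde: C2 is attached to a carbon bearing two fluorines and a hydrogen. In the 3-cyanophenyl member it is a benzaldehyde: C2 is attached to a benzene ring with a cyano group meta to that attachment. Two bonds form, C7-C2 and C6-O1. C7-C6 drops to a single bond, C2-O1 drops to a single bond, and neither one breaks. The changed group sits right on a reacting atom: C2 is one end of the new C7-C2 bond. Both products are four-membered lactones. C6 keeps its outer oxygen as the lactone carbonyl, and C7 keeps the bromine.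

The barriers are told in electronic energy, in the gas phase; for either member a barrier is the height above the separated molecules; at 1.0 kcal/mol or less a gap counts as too close to call; both levels are asked on one set of geometries, optimised at B3LYP-D3(BJ)/def2-SVP. The difluoromethyl member comes to a barrier of 13.2 kcal/mol at B3LYP-D3(BJ)/def2-SVP, the 3-cyanophenyl member to one of 11.9 kcal/mol, a gap of 1.3 kcal/mol with the 3-cyanophenyl member as the lower. For the difluoromethyl member the barrier at B3LYP-D3(BJ)/def2-TZVP is 16.0 kcal/mol, for the 3-cyanophenyl member it is 14.3 kcal/mol: the two lie 1.7 kcal/mol apart, and the 3-cyanophenyl member has the lower barrier. Between B3LYP-D3(BJ)/def2-SVP and B3LYP-D3(BJ)/def2-TZVP the two barriers move by +2.8 kcal/mol (the difluoromethyl member) and +2.4 kcal/mol (the 3-cyanophenyl member); the gap between the two, counted as the 3-cyanophenyl member's barrier less the difluoromethyl member's, changes from -1.3 kcal/mol to -1.7 kcal/mol, by 0.4 kcal/mol. For the 461 pairs counted in this class, which 357 reactions make up, a gap moves by 0.4 kcal/mol in the median where a barrier moves by 2.8 kcal/mol (sizes alone), and by 0.8 kcal/mol or less in eight pairs of ten; the order that is called at B3LYP-D3(BJ)/def2-SVP, in 338 pairs, stands at B3LYP-D3(BJ)/def2-TZVP in 323, is turned round in none and is too close to call in 15; the count holds this pair too. Should a further pair of this class come up, carry the gap over from B3LYP-D3(BJ)/def2-SVP to B3LYP-D3(BJ)/def2-TZVP unchanged and allow 0.8 kcal/mol, which covers eight cases of ten; against a gap's 0.4 kcal/mol, a barrier's own median move is 2.8 kcal/mol: twice as much or more; none of these numbers says how accurate either level is. Worked on this pair: a move of 0.4 kcal/mol, within the 0.8 kcal/mol that eight of ten keep; the 3-cyanophenyl member has the lower barrier at B3LYP-D3(BJ)/def2-SVP and at B3LYP-D3(BJ)/def2-TZVP alike: the order holds.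

How often such an estimate holds was counted on some computed cases of the class; for further cases it may hold less often.

On the same geometries the more reliable ωB97M-V/def2-TZVP gives barriers of 17.3 kcal/mol for the difluoromethyl member and 18.6 kcal/mol for the 3-cyanophenyl member. By those values the difluoromethyl member has the lower barrier, the reverse of the order found above.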